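In the reaction as drawn, `Fc1ccccc1[C:2]#[N+:3][S-:5].[CH:9]#[CH:6]>>Fc1ccccc1-[c:2]1[n:3][s:5][cH:6][cH:9]1`, the one substituent next to the reacting atoms is a fluorophenyl group on C2, with its fluorine on the ring carbon adjacent to the carbon that bears C2. C2 is joined by a triple bond to N3, N3 bears a positive formal charge, and its neighbour S5 bears a negative one, so the reactant `Fc1ccccc1[C:2]#[N+:3][S-:5]` carries both charges within a chain of three atoms. The chain ends in C2 and S5. The partner `[CH:9]#[CH:6]` has no substituent at all: C9 and C6 are joined by a triple bond and each carries one hydrogen. As drawn, the two carbons of this partner are alike and the labels alone tell them apart, so joining the chain to it leads to one constitution of product. The new bonds run between the ends of the chain and these two carbons: C2-C9 forms at one end and S5-C6 forms at the other. That closes a five-membered ring of C2, N3, S5, C6 and C9 in the product `Fc1ccccc1-[c:2]1[cH:9][cH:6][s:5][n:3]1`, in which S5 lies between N3 and C6 and the fluorophenyl group stays on C2. Neither formal charge remains in that structure. C6 and C9 each keep their hydrogen. The six-membered ring with its fluorine is the same on both sides of the arrow, and its link to C2 is drawn as a single bond on both sides. What the drawing leaves open is the height of the barrier to this ring closure, and that question goes to the calculation.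

Energies are electronic, at B3LYP-D3(BJ)/def2-SVP; the barrier is counted from the complex of the two partners; each number in a solvent rests on single points at the gas-phase geometries and is set against the gas phase; 0.5 kcal/mol or less counts as about the same. The calculation finds for this step a barrier of 12.9 kcal/mol in the gas phase. In acetonitrile the conductor-like model leaves the barrier unchanged to the tenth of a kcal/mol and SMD lowers it by 0.4 kcal/mol: both count as about the same as in the gas phase. In toluene the conductor-like model leaves the barrier unchanged to the tenth of a kcal/mol and SMD leaves it unchanged to the tenth of a kcal/mol: both count as about the same as in the gas phase. In the conductor-like model the barrier comes out about the same in acetonitrile and in toluene: 0.0 kcal/mol apart. By charge is meant the IAO charge. The labelled atoms are, as drawn, C2, N3 and S5 of the three-atom chain and C9 and C6 of the partner; at them C2-C9 and S5-C6 form, while C2-N3 and C9-C6, each drawn as a triple bond in the reactants, become bonds of the product ring. At the transition state the labelled atoms bear about as much charge, signs aside, as at the reactant end of the path. In every 100 steps computed alike whose labelled atoms bear about as much charge, signs aside, at the transition state, acetonitrile in the conductor-like model lowers the barrier in 47, raises it in 18 and leaves it about the same in 35: this step belongs to the 35 with about the same barrier; in SMD acetonitrile leaves this step's barrier about the same.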